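`FC(F)(F)c1ccc([N:1]=[N+:4]=[N-:8])cc1.COC(=O)O[CH:5]=[CH2:3]`

Note to self, reading the structures before anything else. On the azide, N1 carries a benzene ring, and that ring has a trifluoromethyl group para to N1. On the alkene, C5 carries one hydrogen and an oxygen of a methyl carbonate group, while C3 is a bare methylene end. The reaction as drawn: `FC(F)(F)c1ccc([N:1]=[N+:4]=[N-:8])cc1.COC(=O)O[CH:5]=[CH2:3]>>COC(=O)O[C@@H:5]1[N:8]=[N:4][N:1](c2ccc(C(F)(F)F)cc2)[CH2:3]1`. The step drawn here, read from left to right, is a 1,3-dipolar cycloaddition of an azide to an alkene.

The azide is a chain of three nitrogens. N1 is the end with the aryl ring, N4 is the middle atom with the formal plus charge, and N8 is the terminal atom with the formal minus charge and no substituent. Both N1-N4 and N4-N8 are drawn as double bonds. The alkene is a vinyl group joined through C5 to the carbonate oxygen, and C3-C5 is its drawn double bond. In the carbonate, the carbonyl carbon stands between that oxygen and a second oxygen, which holds the methyl group. The aryl ring, the trifluoromethyl group and the carbonate appear nowhere in the list of bonds that change.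

The pairing is N1 with C3 and N8 with C5, so the aryl-bearing end of the azide bonds to the methylene end of the alkene, and the bare terminal nitrogen bonds to the oxygen-bearing carbon. Two bonds form: N1-C3 and N8-C5. N1-N4 drops to a single bond, and C3-C5 drops to a single bond. The new ring contains N1, N4, N8, C5 and C3, with its drawn double bond between N4 and N8 and no formal charges. C5 now bears hydrogen, the carbonate oxygen, N8 and C3, and is drawn as a stereocentre.

Counted from the separated molecules; in this class two molecules meet at the saddle point; all at B3LYP-D3(BJ)/def2-SVP in the gas phase, the geometries and harmonic frequencies too. Vibrations keep half a quantum each even at absolute zero: the zero-point energy; its change on the way to the saddle point goes into the barrier. 15.0 kcal/mol in electronic energy, 16.1 kcal/mol with zero-point energy: a correction of +1.1 kcal/mol. In the 470 reactions counted for this class the median correction is +1.1 kcal/mol, four in five from +0.9 kcal/mol to +1.4 kcal/mol. What to try on a further reaction of the class: add 1.1 kcal/mol, allow a margin of 0.3 kcal/mol; at least four cases in five stayed inside that. Here: 15.0 kcal/mol plus 1.1 kcal/mol makes 16.1 kcal/mol, against 16.1 kcal/mol computed: 0.0 kcal/mol apart, inside the margin.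

How often such an estimate holds was counted on some computed cases of the class; for further cases it may hold less often.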